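Let us put the step on the board: `CC[N+:1](=[CH2:8])[C-:7](C#N)[C:5](C(C)C)=[O:6]>>CC[N:1]1[CH2:8][O:6][C:5](C(C)C)=[C:7]1C#N`.

The bonds come up for discussion straight away. C8-O6 has to form, and that is the one new bond as drawn. N1-C8 drops to a single bond. C5-O6 drops to a single bond. C7-C5 rises to a double bond. On the left, N1 carries the formal plus charge and C7 the formal minus charge; on the right, both charges are gone. The cyano group stands on C7, the isopropyl group on C5 and the ethyl group on N1, and all three stay where they are. The product holds a five-membered ring.

As drawn, from left to right, this step is a ring closure of an acyl azomethine ylide to a 4-oxazoline.

So what do we want to know? How high is the saddle point between these two structures? From which starting point do we count it? How far does that number move when we keep the geometries and change the level, and how far when we change the surroundings? And where does the step end up in energy?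

We need a convention before any number goes on the board. The level is ωB97M-V/def2-TZVP//B3LYP-D3(BJ)/def2-SVP in the gas phase, the energies are given in electronic energy and a barrier is counted from the reactant at its lowest located minimum, unless something else is named. In the calculation, our step has a barrier that comes to 8.5 kcal/mol above the reactant at its lowest located minimum, in electronic energy at ωB97M-V/def2-TZVP//B3LYP-D3(BJ)/def2-SVP in the gas phase.

One molecule stands on the left of the arrow, and one on the right. The count has a second starting point all the same, the minimum at the reactant end of the path, and from there we write down a barrier that comes to 6.3 kcal/mol above the minimum at the reactant end of the path, in electronic energy at ωB97M-V/def2-TZVP//B3LYP-D3(BJ)/def2-SVP in the gas phase.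

Now we hold the structures still and swap the method that prices them. On the geometries optimised at B3LYP-D3(BJ)/def2-SVP, the saddle point's and those of the minima on both sides, the barrier in electronic energy above the reactant at its lowest located minimum in the gas phase comes to 10.0 kcal/mol at B3LYP-D3(BJ)/def2-SVP, 10.4 kcal/mol at M06-2X/6-31G(d), 11.2 kcal/mol at M06-2X/def2-TZVP, 9.0 kcal/mol at ωB97X-D/def2-TZVP and 8.5 kcal/mol at ωB97M-V/def2-TZVP.

Let us take the comparisons against the geometry's own level one at a time. Going from B3LYP-D3(BJ)/def2-SVP to M06-2X/6-31G(d)//B3LYP-D3(BJ)/def2-SVP, in electronic energy in the gas phase, moves the barrier, counted from the reactant at its lowest located minimum, by 0.4 kcal/mol: the two values count as about the same. Beside it on the board goes a second comparison: going from B3LYP-D3(BJ)/def2-SVP to M06-2X/def2-TZVP//B3LYP-D3(BJ)/def2-SVP, in electronic energy in the gas phase, raises the barrier, counted from the reactant at its lowest located minimum, by 1.2 kcal/mol.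

Last come the surroundings, one solvent and then another, each under two continuum models. At B3LYP-D3(BJ)/def2-SVP, in electronic energy, a conductor-like polarizable continuum model of acetonitrile in place of the gas phase moves the barrier, counted from the reactant at its lowest located minimum, by 0.4 kcal/mol: the two values count as about the same. Next on the board, at B3LYP-D3(BJ)/def2-SVP, in electronic energy, the SMD (solvation model based on density) continuum model of acetonitrile in place of the gas phase moves the barrier, counted from the reactant at its lowest located minimum, by 0.2 kcal/mol: the two values count as about the same. Turning to the other solvent, at B3LYP-D3(BJ)/def2-SVP, in electronic energy, a conductor-like polarizable continuum model of toluene in place of the gas phase moves the barrier, counted from the reactant at its lowest located minimum, by 0.1 kcal/mol: the two values count as about the same. And with its second model, at B3LYP-D3(BJ)/def2-SVP, in electronic energy, the SMD (solvation model based on density) continuum model of toluene in place of the gas phase moves the barrier, counted from the reactant at its lowest located minimum, by 0.1 kcal/mol: the two values count as about the same.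

That leaves the question of where the step leads. The step has a reaction energy that comes to -3.9 kcal/mol between the minima at the two ends of the path, in electronic energy at B3LYP-D3(BJ)/def2-SVP in the gas phase. The step also has a reaction energy that comes to -10.2 kcal/mol between the minima at the two ends of the path, in electronic energy at ωB97M-V/def2-TZVP//B3LYP-D3(BJ)/def2-SVP in the gas phase.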